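What sits on the reacting atoms of `Cl[C:4]#[N+:2][O-:5].CN(C)[C:8]#[C:6]C>>CN(C)[c:8]1[c:4](Cl)[n:2][o:5][c:6]1C`? In `[O-:5][N+:2]#[C:4]Cl`, C4 carries a chlorine atom and a triple bond to N2. N2 carries the formal positive charge and is bonded to O5, which carries the formal negative charge. In `C[C:6]#[C:8]N(C)C`, C8 and C6 are the two ends of a carbon-carbon triple bond. C8 carries the dimethylamino group, and C6 carries a methyl group.

What kind of step joins these two molecules? The step drawn here, read from left to right, is a 1,3-dipolar cycloaddition of a nitrile oxide to an alkyne.

Which atoms of the one molecule meet which atoms of the other? Two bonds form. C4-C8 joins the chlorine-bearing carbon to the carbon with the dimethylamino group, and O5-C6 joins the oxygen to the carbon with the methyl group.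

What is new in `C[c:6]1[o:5][n:2][c:4](Cl)[c:8]1N(C)C`? The product is a five-membered ring with a nitrogen and an oxygen side by side. C4-N2 and C8-C6, drawn as triple bonds in the reactants, are now bonds of that ring, and the formal charges on N2 and O5 are gone.

Geometries from B3LYP-D3(BJ)/def2-SVP; on them electronic energies in the gas phase, barriers from the complex of the two partners.

This step's barrier reads 17.1 kcal/mol at B3LYP/def2-SVP and 15.5 kcal/mol at B3LYP-D3(BJ)/def2-SVP, a move by -1.6 kcal/mol. In its class the 37 steps computed alike have a median move of -1.4 kcal/mol; the middle eight tenths reach from -2.3 kcal/mol to -0.1 kcal/mol: this step lies inside that span.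

The rule to carry over to a next step of this class computed alike: barrier at B3LYP/def2-SVP plus the class's median gives the barrier at B3LYP-D3(BJ)/def2-SVP, within 1.3 kcal/mol for eight of ten or more of the steps counted. If nothing is added, this step's barrier at B3LYP/def2-SVP is 1.6 kcal/mol off the one at B3LYP-D3(BJ)/def2-SVP; adding the median gives 15.7 kcal/mol and leaves 0.2 kcal/mol: within the allowance. The 37 steps counted include this step.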